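What sits at the reacting atoms comes straight off the drawing: in `c1ccc(Oc2cn[c:9]([N:8]=[N+:6]=[N-:5])[n:1]c2)cc1>>c1ccc(Oc2cn[c:9]3[n:8][n:6][n:5][n:1]3c2)cc1` an azide group hangs on C9 of a pyrimidine ring, and the ring nitrogen N1 stands right next to C9. The step drawn here, read from left to right, is an azide-tetrazole ring closure. C9 lies between two ring nitrogens, N1 and an unlabelled one, and it carries no hydrogen: its three neighbours are N1, N8 and that other ring nitrogen. The azide is a chain of three nitrogens, attached through N8, then N6 with the formal plus charge, then the end atom N5 with the formal minus charge. N1 has two ring neighbours and no substituent of its own. Across the ring from C9 stands the carbon with the phenoxy group, an oxygen link out to a phenyl ring, and that carbon is flanked by two carbons that each bear a hydrogen. One molecule stands on each side of the arrow, so the new bond is intramolecular: N1-N5 forms, from the end of the chain back to the ring. C9-N8 gains double-bond character. The product `c1ccc(Oc2cn[c:9]3[n:8][n:6][n:5][n:1]3c2)cc1` has a new five-membered ring of C9, N8, N6, N5 and N1, fused to the six-membered ring through C9 and N1; N1 now bears N5 as a third neighbour, and no formal charge is drawn. Geometries from B3LYP-D3(BJ)/def2-SVP; on them electronic energies in the gas phase, barriers from the reactant at its lowest located minimum. This step's barrier is 28.0 kcal/mol at M06-2X/def2-TZVP and 24.3 kcal/mol at ωB97M-V/def2-TZVP: it moves by -3.7 kcal/mol. The moves of 430 steps computed alike in its class have the median -3.4 kcal/mol; the middle eight tenths reach from -3.6 kcal/mol to -2.9 kcal/mol: this step lies under the lower end of that span. What carries over to a next step computed alike is the barrier at M06-2X/def2-TZVP plus the class's median, with an allowance of 0.5 kcal/mol, as an estimate of the barrier at ωB97M-V/def2-TZVP: in the class itself that held for eight of ten or more of the steps. If nothing is added, this step's barrier at M06-2X/def2-TZVP is 3.7 kcal/mol off the one at ωB97M-V/def2-TZVP; the sum comes to 24.6 kcal/mol with the median, 0.3 kcal/mol away: within the allowance; that allowance is the span's longer side from the median: a step can lie beyond the end nearer the median and within the allowance. The 430 steps counted include this step.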